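In `C[C:8]1([NH2:7])[CH2:4][CH2:5]1>>[H]/[N:7]=[C:8](\C)[CH:4]=[CH2:5].[H][H]`, the left side is a three-membered carbon ring. C8 bears a methyl group and the amino nitrogen N7, while C4 and C5 are the two ring methylene carbons. H7 sits on N7 and H4 on C4, and N7 and C4 are both bonded to C8. On the right side the ring is gone: an open chain runs from N7 through C8 and C4 to C5, with the methyl group still on C8, and a molecule of dihydrogen stands beside it. Reading the two sides against each other, H7-H4 forms, while C4-H4, N7-H7 and C8-C5 break. C4-C5 rises to a double bond, and C8-N7 rises to a double bond. All of these changes belong to the same step, with one saddle point, and there the reacting atoms form a ring of six atoms: H7, H4, C4, C5, C8 and N7.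

The saddle point and the minima on both sides were optimised at B3LYP-D3(BJ)/def2-SVP, and every other level named here is a single point on those geometries. What does going from the level of the geometry to another level do to the barrier of this step? How high is the barrier at each level, and what is the reaction energy at each? Throughout, energies are given in electronic energy at B3LYP-D3(BJ)/def2-SVP in the gas phase, unless something else is named, and a barrier is counted from the minimum at the reactant end of the path.

The first level to take up keeps the basis set of the geometry's level: in electronic energy in the gas phase, the change from B3LYP-D3(BJ)/def2-SVP to B3LYP/def2-SVP//B3LYP-D3(BJ)/def2-SVP moves the barrier, counted from the minimum at the reactant end of the path, by 1.0 kcal/mol, which counts as about the same. The next level has another functional and another basis set: in electronic energy in the gas phase, the change from B3LYP-D3(BJ)/def2-SVP to M06-2X/def2-TZVP//B3LYP-D3(BJ)/def2-SVP raises the barrier, counted from the minimum at the reactant end of the path, by 11.4 kcal/mol. The last level shares its basis set with the one before and has a functional of its own: in electronic energy in the gas phase, the change from B3LYP-D3(BJ)/def2-SVP to ωB97M-V/def2-TZVP//B3LYP-D3(BJ)/def2-SVP raises the barrier, counted from the minimum at the reactant end of the path, by 9.5 kcal/mol. The barriers themselves come in the same order of levels. In the calculation, keeping the structures of the saddle point and of the minima on both sides as B3LYP-D3(BJ)/def2-SVP gave them, the barrier in electronic energy above the minimum at the reactant end of the path in the gas phase is 74.1 kcal/mol at B3LYP-D3(BJ)/def2-SVP, 75.1 kcal/mol at B3LYP/def2-SVP, 85.5 kcal/mol at M06-2X/def2-TZVP and 83.6 kcal/mol at ωB97M-V/def2-TZVP.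

The reaction energies come next, for the same two minima. The step has a reaction energy of 19.5 kcal/mol in electronic energy between the minima at the two ends of the path at B3LYP-D3(BJ)/def2-SVP in the gas phase. Beside it stands a reaction energy of 19.1 kcal/mol in electronic energy between the minima at the two ends of the path at B3LYP/def2-SVP//B3LYP-D3(BJ)/def2-SVP in the gas phase. Then comes a reaction energy of 24.3 kcal/mol in electronic energy between the minima at the two ends of the path at M06-2X/def2-TZVP//B3LYP-D3(BJ)/def2-SVP in the gas phase. The last entry is a reaction energy of 22.8 kcal/mol in electronic energy between the minima at the two ends of the path at ωB97M-V/def2-TZVP//B3LYP-D3(BJ)/def2-SVP in the gas phase.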